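`c1cc[c:9]([N+:7]#[C-:6])c(-c2ncco2)c1`

Start with C9, the benzene ring carbon that carries the reacting group, in this drawing: `c1cc[c:9]([N+:7]#[C-:6])c(-c2ncco2)c1>>c1cc[c:9]([C:6]#[N:7])c(-c2ncco2)c1`. As drawn, from left to right, this step is a rearrangement of an isocyanide to a nitrile.

On the left, C9 is bonded to N7, and N7 is joined to the end atom C6 by a triple bond. N7 carries a formal positive charge and C6 a formal negative charge, and C6 has no other neighbour. The ring carbon next to C9 bears an oxazole, a five-membered ring with one oxygen and one nitrogen, attached through the carbon that lies between those two atoms. On its other side, C9 has a ring carbon that carries a hydrogen. Four carbons of the benzene ring carry a hydrogen each, and so do the two remaining oxazole carbons. None of the oxazole atoms has a label, and none of the bonds in that ring changes as drawn.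

Two bonds change. C9-N7 breaks and C9-C6 forms. C9 keeps its two ring neighbours, and it is the one benzene carbon that changes a substituent atom, from nitrogen to carbon. N7 and C6 stay joined to each other throughout the drawing, so reactant and product are isomers, built from the same atoms. In the product, C9 bears C6, and N7 is the end atom, triply bonded to C6. The formal charges are gone, and a cyano group stands next to the oxazole-bearing carbon.

Counted from the reactant at its lowest located minimum: electronic energies, gas phase, geometries from B3LYP-D3(BJ)/def2-SVP throughout. +0.3 kcal/mol: by so much this step's barrier moves from B3LYP/def2-SVP, 41.9 kcal/mol, to B3LYP-D3(BJ)/def2-SVP, 42.2 kcal/mol. Of its class 192 steps are computed alike: for them that move has a median of +0.2 kcal/mol, and eight of ten lie between -0.1 kcal/mol and +0.4 kcal/mol: this step lies inside that span. Between B3LYP/def2-SVP and B3LYP-D3(BJ)/def2-SVP the class's median move is small, +0.2 kcal/mol: on a next step of this class computed alike it is the allowance that counts: 0.3 kcal/mol around the barrier at B3LYP/def2-SVP with the median added, as in eight of ten or more of these steps. Tried on this step: 42.1 kcal/mol expected, 42.2 kcal/mol found at B3LYP-D3(BJ)/def2-SVP: off by 0.1 kcal/mol, inside the allowance.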